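What could the forecaster see? It saw the structures, the bonds that change, the level and the medium, and no number of the calculation. Drawn with labels on the reacting atoms, the step is `C(CC[CH2:6][Br:2])[N:8](Cc1c(cc2c(n1)NC(=O)CO2)OC)[C@H]1CO[C@H]([C@@H](O)Cc2c3c(ncc2F)ccc(n3)OC)CC1>>Fc1c(c2c(ccc(n2)OC)nc1)C[C@H](O)[C@@H]1CC[C@H](CO1)[N+:8]1(Cc2c(cc3OCC(Nc3n2)=O)OC)[CH2:6]CCC1.[Br-:2]`. In kind, the step is a displacement of bromide by an amine of the same chain, which closes a ring.

What do the structures show? N8 is a neutral tertiary amine nitrogen with three carbon substituents, and one of them is a chain of four carbons. C6 is the chain carbon that bears Br2. N8-C6 forms and C6-Br2 breaks. The product is a cation with the positive charge on its ring nitrogen, and bromide is the second product. The new ring in the product has five members.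

How high should the barrier be? The forecaster reasoned that the gas phase would offer nothing to ease two opposite charges arising from a neutral molecule. It judged that this would raise the barrier. The forecaster judged bromide a good leaving group, and it expected this to pull the other way. The forecaster concluded with one figure for the barrier.

How long should the two changing bonds be at the transition state? The forecaster reasoned that the bond to nitrogen could pay for the lost carbon-bromine bond only at advanced charge separation. It expected C6-Br2 to be stretched and N8-C6 to be fairly short, and it concluded with one figure for each.

How high is the barrier in the calculation? The structures and energies were taken from OrbMol v2, which is a neural network potential. Numbers mean gas-phase electronic energy, measured from the minimum on the reactant side, where nothing else is named. This ring closure has a 26.5 kcal/mol barrier. The blind guess of 24.0 kcal/mol for the barrier proved 2.5 kcal/mol too low. The step also carries a 6.3 kcal/mol reaction energy from the first minimum to the last, where the products stay together as an ion pair. The barrier comes from a single starting conformer.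

Now the bonds at the saddle point. Wiberg bond orders were taken from GFN2-xTB. The computation finds an N8-C6 bond order of 0.31 at the saddle point and a C6-Br2 bond order of 0.56.

Now the lengths, with the breaking bond taken up here. The reactant has C6-Br2 at 1.96 Å at the reactant end of the path. The saddle point shows C6-Br2 at 2.50 Å at the saddle. The guess of 2.58 Å for C6-Br2 ended up 0.08 Å too long.

The forming bond remains. The optimised product has N8-C6 of length 1.53 Å at the path's end, and the saddle point has an N8-C6 separation of 2.08 Å in the transition structure. The guess of 2.05 Å for N8-C6 turned out 0.03 Å too short. The potential was fitted to ωB97M-V with def2-TZVPD. The uphill reaction energy belongs to the gas phase. A polar solvent stabilises the ammonium and bromide ions, and there such a ring closure runs downhill.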